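`c1ccc([N+:9](=[CH2:2])[O-:5])cc1.NC(=O)[CH:3]=[CH2:8]`

Student: If the group on N9 of this nitrone is phenyl in place of ethyl, what happens to the barrier of its ring closure with the amide alkene?

Tutor: Start with the drawings. The phenyl member pairs `[CH2:2]=[N+:9]([O-:5])c1ccccc1` with `[CH2:8]=[CH:3]C(N)=O`, and the ethyl member pairs `[CH2:2]=[N+:9]([O-:5])CC` with the same alkene. The group that varies sits on N9. N9 is bonded to C2, a methylene end, and to O5. In the alkene, C3 bears the amide group and C8 is the methylene end. C2-C3 and O5-C8 form, while C2-N9 and C3-C8 each drop to a single bond. The product ring has five atoms: C2, C3, C8, O5 and N9. N9 gains no new bond, yet it is one end of C2-N9, and both atoms that do gain a new bond on the nitrone side are its neighbours.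

From the structures one would expect the group on N9 to act mainly by tuning the nitrone. The forecaster reasoned that ethyl would raise the filled frontier level of the nitrone. It reasoned that ethyl would leave nothing to lose in conjugation as the carbon-nitrogen double bond is consumed. The forecaster argued that phenyl would conjugate with the nitrone and that this stabilization would be partly forfeited as N9 rehybridizes. It expected the aryl ring to pull density out of the nitrone and to weaken the main interaction with the alkene's empty level. It thought any help through the nitrone's own empty level would be partial. The forecaster expected the ethyl member to have the lower barrier, and it guessed a definite gap between the two.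

For the energies, energies are given in electronic energy at ωB97M-V/def2-TZVP//B3LYP-D3(BJ)/def2-SVP in the gas phase, unless something else is named, and a barrier is counted from the separated molecules. The members are compared by their exo transition states, and the endo ones are left out. On the order of the two members: the blind forecast that the ethyl member would have the lower barrier does not hold: the barrier in electronic energy above the separated molecules at ωB97M-V/def2-TZVP//B3LYP-D3(BJ)/def2-SVP in the gas phase for the phenyl member, 6.5 kcal/mol, is lower than that for the ethyl member, 9.9 kcal/mol. The blind forecast of 2.0 kcal/mol for the gap by which the ethyl member would lie below the other, both barriers taken in electronic energy above the separated molecules at ωB97M-V/def2-TZVP//B3LYP-D3(BJ)/def2-SVP in the gas phase, came out 5.4 kcal/mol too large. Stated as one difference, the barrier in electronic energy above the separated molecules at ωB97M-V/def2-TZVP//B3LYP-D3(BJ)/def2-SVP in the gas phase of the phenyl member lies 3.4 kcal/mol below that of the ethyl member.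

Now look inside each transition state. Each forming bond starts at an atom bonded to N9: C2 in C2-C3, and O5 in O5-C8. How far has each of them come? As the measure, bond orders are Wiberg bond orders in the IAO basis, at B3LYP-D3(BJ)/def2-SVP. Take the phenyl member: O5-C8 and C2-C3 are about equally far along at the transition state of the phenyl member. Turn to the ethyl member: O5-C8 and C2-C3 are about equally far along at the transition state of the ethyl member. Along the path, the transition state is early in both members. Setting the two members side by side, the two members are about the same in the mean share of their change in bond order that the two forming bonds have made, the share of its change in bond order that C2-C3 has made, the share of its change in bond order that O5-C8 has made and the synchronicity, all at the transition state.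

The step ends at the closed ring, and there the reaction energy in electronic energy between the separate, relaxed molecules of the two sides at ωB97M-V/def2-TZVP//B3LYP-D3(BJ)/def2-SVP in the gas phase for the ethyl member, -35.6 kcal/mol, is higher than that for the phenyl member, -38.8 kcal/mol. The method behind the structures also has barriers of its own, and there the barrier in electronic energy above the separated molecules at B3LYP-D3(BJ)/def2-SVP in the gas phase for the ethyl member, 5.7 kcal/mol, is higher than that for the phenyl member, 1.3 kcal/mol.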